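In the step `CN(C)C(=O)[C@@H]1C[C@H:5]2[N:8]=[N:4][C@:7]1(C)[N:6]=[N:9]2>>CN(C)C(=O)[C@@H]1C[CH:5]=[N:8][N:4]=[C:7]1C.[N:9]#[N:6]`, the bridgehead carbon C7 carries a methyl group and is bonded to the ring carbon that bears the dimethylamide group, whereas the bridgehead carbon C5 carries one hydrogen and is bonded to a methylene group. As drawn, from left to right, this step is a retro-Diels-Alder loss of dinitrogen from the bicyclic adduct of an azine and an alkene. The reactant `CN(C)C(=O)[C@@H]1C[C@H:5]2[N:8]=[N:4][C@:7]1(C)[N:6]=[N:9]2` has three bridges of two atoms each between C5 and C7: the methylene and amide-bearing carbons, the nitrogen pair N8 and N4 joined by a double bond, and the nitrogen pair N6 and N9 joined by a double bond. Three six-membered rings share those two bridgeheads. Two bonds break, C7-N6 and N9-C5, which releases the N6 and N9 pair as dinitrogen, `[N:9]#[N:6]`, and N6-N9 rises to a triple bond. The organic product `C[C:7]1=[N:4][N:8]=[CH:5]C[C@H]1C(=O)N(C)C` is a single six-membered ring of four carbons and two nitrogens, in which C7-N4 rises to a double bond at the methyl-bearing carbon, C5-N8 rises to a double bond at the carbon bearing hydrogen, and N8-N4 drops to a single bond. On geometries from B3LYP-D3(BJ)/def2-SVP throughout: electronic energies in the gas phase, with barriers from the reactant at its lowest located minimum. This step's barrier is 9.5 kcal/mol at B3LYP-D3(BJ)/def2-SVP and 8.3 kcal/mol at B3LYP-D3(BJ)/def2-TZVP: it moves by -1.2 kcal/mol. Eight of ten of the 376 steps of its class computed alike show a move between -1.5 kcal/mol and -1.1 kcal/mol, with a median of -1.3 kcal/mol: this step lies inside that span. The barrier at B3LYP-D3(BJ)/def2-TZVP of a next step computed alike is estimated by its barrier at B3LYP-D3(BJ)/def2-SVP with the class's median added, give or take 0.2 kcal/mol: in the class itself that held for eight of ten or more of the steps. If nothing is added, this step's barrier at B3LYP-D3(BJ)/def2-SVP is 1.2 kcal/mol off the one at B3LYP-D3(BJ)/def2-TZVP; the class's median added gives a sum of 8.2 kcal/mol, 0.1 kcal/mol away: within the allowance. This step is itself among the 376 steps counted.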